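Which bonds change in `[BH3-:9][NH3+:7].c1ccc(/[CH:6]=[N:4]/c2ccco2)cc1>>[BH2:9][NH2:7].c1ccc([CH2:6][NH:4]c2ccco2)cc1`, and how high is its barrier?

H7-N7 and B9-H9 break, H7-N4 and H9-C6 form, and C6-N4 drops to a single bond: two bonds form and two break. Let us read that off the drawing slowly, one partner at a time.

The left partner is `[BH3-:9][NH3+:7]`. Boron B9 and nitrogen N7 are joined by a single bond. B9 carries three hydrogens and a formal minus charge, and N7 carries three hydrogens and a formal plus charge. Two of these six hydrogens are named here after the atoms they start on: H9 on B9 and H7 on N7.

The other partner is `[CH:6](=[N:4]\c1ccco1)/c1ccccc1`. Its carbon C6 and nitrogen N4 are joined by a double bond. C6 bears one hydrogen and a phenyl ring of six carbons. N4 bears a furan ring, five atoms with one oxygen among them, through the ring carbon next to that oxygen. Neither ring has a labelled atom, and both rings stand unchanged on the right of the arrow.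

Now follow each named hydrogen across the arrow. H7 starts on N7 and ends on N4. H9 starts on B9 and ends on C6. The left partner thus hands over both named hydrogens, one from each of its two heavy atoms, and the imine takes up both, one on each atom of its double bond.

The products show the result. `[BH2:9][NH2:7]` has two hydrogens on B9, two on N7 and no formal charges, and B9-N7 is drawn as a single bond on both sides of the arrow. `c1ccc([CH2:6][NH:4]c2ccco2)cc1` has two hydrogens on C6, H9 among them, and one hydrogen on N4, which is H7.

All of this is written as a single step, with one saddle point between the complex of the two partners and the products. How high is that saddle point?

Each number in a solvent rests on single points at the gas-phase geometries, in electronic energy at B3LYP-D3(BJ)/def2-SVP, and is set against the gas phase; the barrier is counted from the complex of the two partners; up to 0.5 kcal/mol counts as about the same. The calculation finds a barrier of 18.2 kcal/mol in the gas phase. In the conductor-like model acetonitrile raises the barrier by 4.9 kcal/mol and toluene raises it by 2.7 kcal/mol. In SMD acetonitrile raises the barrier by 6.0 kcal/mol and toluene raises it by 2.9 kcal/mol. The two continuum models part most for acetonitrile: SMD gives a barrier 1.1 kcal/mol higher than the conductor-like model. By charge is meant the IAO charge. The named atoms are B9 and N7 of the left partner with their hydrogens H9 and H7, and C6 and N4 of the imine; H7-N4 and H9-C6 form, H7-N7 and B9-H9 break, and C6-N4 drops to a single bond. The named atoms bear about as much charge, whatever its sign, at the transition state as at the reactant end of the path: within 0.10 e. Of every 100 of the 8,461 steps computed alike whose named atoms bear about as much charge, signs aside, at the transition state, within 0.10 e, acetonitrile in the conductor-like model lowers the barrier in 54, leaves it about the same in 33 and raises it in 13: this step is one of the 13 with the higher barrier; in SMD acetonitrile raises this step's barrier.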